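Two bonds have to change outright in `Cl[C:11](=[CH2:7])/[CH:6]=[CH:2]\[CH:4]=[CH:10]/[CH2:9]c1ccccc1>>Cl/[C:11]([CH3:7])=[CH:6]/[CH:2]=[CH:4]\[CH:10]=[CH:9]\c1ccccc1`: H9-C7 forms and H9-C9 breaks. Everything else in this step is a reshuffling of double bonds along one carbon chain, and I read that chain atom by atom.

Start at the chlorine end. C7 is a terminal methylene carbon, double-bonded to C11, and C11 carries the chlorine. C11 is joined by a single bond to C6, C6 is double-bonded to C2, C2 is single-bonded to C4, C4 is double-bonded to C10, and C10 is single-bonded to C9. C9 is a saturated carbon with two hydrogens, one of them H9, and it carries the phenyl ring. That makes seven carbons in a row, with three alternating double bonds and H9 on the carbon at the opposite end from C7. The two inner double bonds, C2-C6 and C10-C4, are both drawn cis in the reactant.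

Now take H9 off C9 and put it on C7, and the bookkeeping is forced. Reading down the chain from C9, C9-C10 rises to a double bond, C10-C4 drops to a single bond, C4-C2 rises to a double bond, C2-C6 drops to a single bond, C6-C11 rises to a double bond, and C11-C7 drops to a single bond. C7 ends up as a methyl group on C11. The chain still has seven carbons and three double bonds, each shifted one position along. The double bond at C9 now stands directly on the phenyl ring, and it is drawn trans, while the one at C2 and C4 is drawn cis. Nothing leaves and nothing is added: reactant and product are isomers.

How high is the pass for moving H9 from C9 to C7?

Energies are electronic, at B3LYP-D3(BJ)/def2-SVP; the barrier is counted from the minimum at the reactant end of the path; each number in a solvent rests on single points at the gas-phase geometries and is set against the gas phase; 0.5 kcal/mol or less counts as about the same.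

The calculation gives this shift of H9 a barrier of 11.9 kcal/mol in the gas phase.

Acetonitrile lowers the barrier by 0.1 kcal/mol in the conductor-like model and lowers it by 0.3 kcal/mol in SMD: both count as about the same as in the gas phase.

The chlorine stays on C11 from start to end.

Toluene leaves the barrier unchanged to the tenth of a kcal/mol in the conductor-like model and lowers it by 0.2 kcal/mol in SMD: both count as about the same as in the gas phase.

The phenyl ring stays on C9 and keeps its bonds as drawn.

Between the two solvents in the conductor-like model the barrier differs by 0.1 kcal/mol, which counts as about the same.

C9 holds a second hydrogen besides H9, and that one stays on C9.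

Charges are IAO charges.

The named atoms are H9, the hydrogen that moves, and the seven chain carbons C7, C11, C6, C2, C4, C10 and C9; at them H9-C7 forms, H9-C9 breaks, C9-C10, C4-C2 and C6-C11 each rises to a double bond, and C10-C4, C2-C6 and C11-C7 each drops to a single bond.

Signs aside, the named atoms bear about as much charge at the transition state as at the reactant end of the path.

Of every 100 steps computed alike whose named atoms bear about as much charge, signs aside, at the transition state, acetonitrile in the conductor-like model lowers the barrier in 46, leaves it about the same in 36 and raises it in 18: this step is one of the 36 with about the same barrier; in SMD acetonitrile leaves this step's barrier about the same. This step's gas-phase barrier is better taken from ωB97M-V/def2-TZVP, which on the same geometries gives 20.6 kcal/mol.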